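`CC[N+:4](=[CH2:9])[O-:3].FC(F)(F)[C:8]#[CH:1]>>CC[N:4]1[CH2:9][C:8](C(F)(F)F)=[CH:1][O:3]1`

`c1ccc([N+:4](=[CH2:9])[O-:3])cc1.FC(F)(F)[C:8]#[CH:1]>>FC(F)(F)[C:8]1=[CH:1][O:3][N:4](c2ccccc2)[CH2:9]1`

The pair shown is made of two reactions of a single class: from left to right as drawn, a 1,3-dipolar cycloaddition of a nitrone to an alkyne each time.

The ethyl member and the phenyl member start from the same alkyne, with its triple bond between C8 and C1, a trifluoromethyl group on C8 and a hydrogen on C1. Beside it on each left-hand side stands a nitrone: its carbon C9 is a methylene end, double-bonded to N4, and N4 also carries O3. N4 is drawn with a plus charge and O3 with a minus charge. On each right-hand side stands one molecule, a five-membered ring that runs N4, C9, C8, C1, O3 and back to N4. Two new bonds join the two molecules of the left-hand side. C9-C8 forms, linking the methylene carbon to the alkyne carbon that bears the trifluoromethyl group. O3-C1 forms, linking the oxygen to the alkyne carbon that bears the hydrogen. C9-N4 drops to a single bond. C8-C1 drops from a triple to a double bond inside the ring. The plus charge on N4 and the minus charge on O3 are gone. The one group that is changed is the substituent on N4: an ethyl group in the ethyl member, a phenyl group in the phenyl member. On the left-hand side it sits directly on N4, an atom of the C9-N4 double bond. On the right-hand side it sits on N4 as well, a ring atom bonded to C9 and O3.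

Lower means more negative or less positive, and a lower member is named only where the two differ by more than 1.0 kcal/mol; the four reaction energies are electronic energies, computed at B3LYP-D3(BJ)/def2-SVP; in the solvent model no structure is relaxed again: reactants and products stand as optimised in the gas phase; both reaction energies are defined alike: the difference between the separate, relaxed molecules of the two sides, with the left-hand side subtracted. For the reaction energy in the gas phase the calculation returns -58.1 kcal/mol for the ethyl member and -62.3 kcal/mol for the phenyl member: the phenyl member is lower in reaction energy by 4.2 kcal/mol. The ethyl member has a reaction energy of -55.9 kcal/mol in a conductor-like polarizable continuum model of toluene, the phenyl member one of -60.1 kcal/mol; the difference comes to 4.2 kcal/mol, and the lower value belongs to the phenyl member. The phenyl member's reaction energy less the ethyl member's equals the energy of an exchange on paper, in which the phenyl member's reaction runs forwards and the ethyl member's backwards. On going from the gas phase to the conductor-like model of toluene the reaction energy of the ethyl member shifts by +2.2 kcal/mol, the one of the phenyl member by +2.2 kcal/mol: the difference stays at -4.2 kcal/mol, the same to the tenth. From 307 reactions of this class 301 pairs were formed and counted: the median sizes are 2.9 kcal/mol for the shift of a reaction energy and 0.2 kcal/mol for the change of a difference; in eight pairs out of ten the change stays at 0.5 kcal/mol or less; of 193 pairs with a lower member in the gas phase, that member is still the lower in the conductor-like model of toluene in 183, the other one in none, and the call is too close in 10; that count includes this pair. On a further pair from this class, take the difference in the conductor-like model of toluene to be its value in the gas phase: within 0.5 kcal/mol of that value eight times out of ten; the lower member stays the lower in 183 of 193 pairs that can be ranked; single reaction energies are shifted at least twice as much, 2.9 kcal/mol against 0.2 kcal/mol in the median; what is measured is the change of medium, not the error of the continuum model. The rule holds exactly here: the difference is the same to the tenth at both settings; and the phenyl member keeps the lower reaction energy from the gas phase to the conductor-like model of toluene.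

How often such an estimate holds was counted on some computed cases of the class; for further cases it may hold less often.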